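Note to self, groups at the reacting atoms first, read off `CCc1cccc[c:4]1[O:5]/[C:2](C)=[N:6]/C>>CCc1cccc[c:4]1[N:6](C)[C:2](C)=[O:5]`: C4 is a benzene ring carbon with an ethyl-bearing ring carbon on one side and a ring carbon bearing hydrogen on the other, C2 carries a methyl group, and N6 carries a methyl group as well. The step drawn here, read from left to right, is a Chapman rearrangement. The left-hand molecule is an aryl imidate: O5 is a single-bonded oxygen bridging C4 and C2, and C2 is joined to N6 by a double bond. The right-hand molecule is an amide: N6 is bonded to three carbons, namely C4, C2 and its methyl carbon, and O5 is a carbonyl oxygen on C2 alone. C4-N6 is the new bond on the product side, between the ring carbon and the nitrogen. C4-O5 breaks, leaving the ring carbon with no oxygen on it. O5-C2 rises to a double bond. C2-N6 drops to a single bond. Each reaction energy is taken between the reactant and the product, each at its lowest located minimum; the energies are electronic, in the gas phase; one set of geometries, optimised at B3LYP-D3(BJ)/def2-SVP, serves both levels. From B3LYP-D3(BJ)/def2-SVP to B3LYP-D3(BJ)/def2-TZVP this step's reaction energy goes from -20.6 kcal/mol to -19.6 kcal/mol: the reaction energy shifts by +1.0 kcal/mol. Over 151 counted steps of this class, the shift has its median at +1.0 kcal/mol; +0.2 kcal/mol to +1.6 kcal/mol holds eight of ten; this step, one of those counted, lies inside that span. With a further step of this class in hand, the class's rule gives that step's reaction energy at B3LYP-D3(BJ)/def2-TZVP as the one at B3LYP-D3(BJ)/def2-SVP plus 1.0 kcal/mol, allowing 0.8 kcal/mol, that span's farthest reach from its median; that margin is on the change of level alone. On this step -20.6 kcal/mol plus 1.0 kcal/mol gives -19.6 kcal/mol, which is the value computed at B3LYP-D3(BJ)/def2-TZVP to the tenth.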